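Read the step from its reacting atoms: `Fc1c(F)c(F)c([N:7]=[N+:9]=[N-:2])c(F)c1F.C/[CH:1]=[CH:8]\[N+](=O)[O-]>>C[C@H:1]1[N:7](c2c(F)c(F)c(F)c(F)c2F)[N:9]=[N:2][C@H:8]1[N+](=O)[O-]`. N7 of the azide carries the pentafluorophenyl ring, N9 is the middle nitrogen and N2 is the terminal one. On the alkene, C1 bears the methyl group and C8 bears the nitro group. Two new bonds form, N7-C1 and N2-C8. The product is drawn with a five-membered ring that holds both alkene carbons and all three azide nitrogens.

As drawn, from left to right, this step is a 1,3-dipolar cycloaddition of an azide to an alkene.

What barrier should this pair have? The forecaster reasoned that the fluorinated ring and the nitro group would narrow the frontier-orbital gap. It reasoned that the barrier should then sit below that of an ordinary neutral azide and alkene. The forecaster assumed that the cis alkene and the lost conjugation between azide and ring would keep the barrier up. The methyl group meeting the aryl group should add to that.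

And the energy of the whole step? The forecaster reasoned that two pi bonds would become two sigma bonds and that the step would run downhill. It expected the new ring and the conjugation spent in the azide, the nitro group and the aryl ring to take back part of that gain.

How high is the saddle point, then? Unless the sentence names something else, read every energy as electronic energy at ωB97M-V/def2-TZVP on geometries from B3LYP-D3(BJ)/def2-SVP in the gas phase and every barrier as measured from the separated molecules. The calculation finds a barrier of 16.1 kcal/mol in electronic energy above the separated molecules at ωB97M-V/def2-TZVP//B3LYP-D3(BJ)/def2-SVP in the gas phase. The blind forecast of 18.0 kcal/mol for the barrier in electronic energy above the separated molecules at ωB97M-V/def2-TZVP//B3LYP-D3(BJ)/def2-SVP in the gas phase was 1.9 kcal/mol too high, which counts as a hit.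

What do the other kinds of energy make of the same saddle point? Zero-point energy comes in here, giving a barrier of 17.4 kcal/mol in electronic energy with zero-point energy above the separated molecules at ωB97M-V/def2-TZVP//B3LYP-D3(BJ)/def2-SVP in the gas phase. Enthalpy comes next, with a barrier of 16.8 kcal/mol in enthalpy above the separated molecules at ωB97M-V/def2-TZVP//B3LYP-D3(BJ)/def2-SVP in the gas phase. The free energy, treated harmonically, shows a barrier of 31.3 kcal/mol in free energy (harmonic, 1 atm) above the separated molecules at ωB97M-V/def2-TZVP//B3LYP-D3(BJ)/def2-SVP in the gas phase. With the low modes after Grimme, the same saddle point shows a barrier of 32.0 kcal/mol in free energy (low modes after Grimme, 1 atm) above the separated molecules at ωB97M-V/def2-TZVP//B3LYP-D3(BJ)/def2-SVP in the gas phase.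

For dissolved molecules the standard state fixes a concentration, the molar one, in place of a pressure. Harmonic free energy on that state shows a barrier of 29.4 kcal/mol in free energy (harmonic, 1 M) above the separated molecules at ωB97M-V/def2-TZVP//B3LYP-D3(BJ)/def2-SVP in the gas phase. With the low modes after Grimme it shows a barrier of 30.1 kcal/mol in free energy (low modes after Grimme, 1 M) above the separated molecules at ωB97M-V/def2-TZVP//B3LYP-D3(BJ)/def2-SVP in the gas phase.

Where does the step lead? The path ends with a reaction energy of -24.7 kcal/mol in electronic energy between the minima at the two ends of the path at ωB97M-V/def2-TZVP//B3LYP-D3(BJ)/def2-SVP in the gas phase. The same path also carries a reaction energy of -19.2 kcal/mol in electronic energy between the minima at the two ends of the path at B3LYP-D3(BJ)/def2-SVP in the gas phase. The separate molecules show a reaction energy of -29.0 kcal/mol in electronic energy between the separate, relaxed molecules of the two sides at ωB97M-V/def2-TZVP//B3LYP-D3(BJ)/def2-SVP in the gas phase. The blind forecast of -26.0 kcal/mol for the reaction energy in electronic energy between the separate, relaxed molecules of the two sides at ωB97M-V/def2-TZVP//B3LYP-D3(BJ)/def2-SVP in the gas phase was 3.0 kcal/mol too high.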